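What does a reader see first in `C#[C:6][N:9](N)[C:4](C)=[O:1]` and `C#[C:6][O:1]/[C:4](C)=[N:9]/N`? The forecaster thought at once of a shift of the alkynyl carbon C6 from the nitrogen N9 to the carbonyl oxygen O1. The drawn structures say this much: N9-C6 breaks, C6-O1 forms, N9-C4 rises to a double bond, and C4-O1 drops to a single bond. The atoms C6, N9, C4 and O1 are the ones that react.

How would such a shift pass its highest point? The forecaster pictured a four-centre arrangement in which C6 would be bonded partly to both ends. It reasoned that a migration of this sort should be electronically disfavoured. It thought that the pi system of the alkyne carbon could take part in the bridging and could ease the cost somewhat. The forecaster argued that the four-membered geometry would still be costly, that the stabilisation of the amide unit would be lost on the way, and that the migrating carbon would be tightly bound. On these points it expected a barrier on the high side for a shift within one molecule.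

Where along the path should the saddle point lie? The forecaster judged the form with the alkynyl group on nitrogen to be the more stable one, and it reasoned that nitrogen should donate into a carbonyl group better than oxygen would donate into an imine. The forecaster concluded that the step should cost energy and that the transition state should therefore lie on the product side. From this it expected the new bond to oxygen to be shorter than the breaking bond to nitrogen at that point. It guessed both distances to be stretched beyond ordinary bonds, as would suit a carbon passing between two first-row heteroatoms.

What has to be known before any of this can be weighed? The geometry comes at the start of the check. The reacting atoms form a ring of four atoms at the saddle point, and the vibration along the path has a single imaginary frequency of 478i cm-1. The oxygen end is the place to begin. The optimised structure has C6-O1 measuring 1.47 Å at the transition state, against C6-O1 measuring 1.30 Å at the product end of the path. On that distance, the blind forecast of 1.85 Å for C6-O1 at the transition state is 0.38 Å longer than the calculated value.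

And the nitrogen end? The bond starts out as N9-C6 measuring 1.35 Å at the reactant end of the path, and the saddle point shows N9-C6 measuring 1.76 Å at the transition state. The forecast of 1.95 Å for N9-C6 is 0.19 Å longer than the calculated value.

Lengths alone do not tell how much bonding is left, and a second measure is needed. A word on definitions: by bond order is meant the Wiberg bond order in the IAO basis, by charge the IAO charge, at B3LYP-D3(BJ)/def2-SVP. By this measure, the calculation finds C6-O1 with a bond order of 0.81 at the transition state and N9-C6 with a bond order of 0.53. How do the two bonds of the frame stand at the same point? They appear as N9-C4 with a bond order of 1.57 and C4-O1 with a bond order of 1.16. Set against the two ends of the path, C6-O1 has covered 72% of the way to its product bond order, and N9-C6 has covered 54% of the way to its product bond order. Over the pair, the two forming and breaking bonds have made 63% of their change in bond order on average. As to the place of the saddle point on the path, the blind forecast that the transition state would be late holds: the saddle point is late.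

What of the sequence and the motion? The path has a single stage, and along the path C6-O1 changes before N9-C6. In the vibration itself, N9-C6 makes up 83% of the stretching of the two forming and breaking bonds in the imaginary mode.

Does the charge move with the carbon? The oxygen goes from O1 with a charge of -0.44 e at the reactant end of the path to O1 with a charge of -0.31 e at the transition state. The migrating carbon goes from C6 with a charge of 0.04 e at the reactant end of the path to C6 with a charge of 0.12 e at the transition state.

Only now can the energies be asked for, and a convention has to be fixed for them: energies are given in electronic energy at ωB97M-V/def2-TZVP//B3LYP-D3(BJ)/def2-SVP in the gas phase, unless something else is named, and a barrier is counted from the minimum at the reactant end of the path. How does the product end compare with the start? The computed path has a reaction energy in electronic energy between the minima at the two ends of the path at ωB97M-V/def2-TZVP//B3LYP-D3(BJ)/def2-SVP in the gas phase that comes to 22.6 kcal/mol. How high is the climb, and does the answer depend on the functional? On the same structures, one functional yields a barrier in electronic energy above the minimum at the reactant end of the path at B3LYP-D3(BJ)/def2-SVP in the gas phase that comes to 60.3 kcal/mol. A second one yields a barrier in electronic energy above the minimum at the reactant end of the path at M06-2X/def2-TZVP//B3LYP-D3(BJ)/def2-SVP in the gas phase that comes to 60.9 kcal/mol. The third, the reference of this text, yields a barrier in electronic energy above the minimum at the reactant end of the path at ωB97M-V/def2-TZVP//B3LYP-D3(BJ)/def2-SVP in the gas phase that comes to 58.8 kcal/mol. The blind forecast of 44.0 kcal/mol for the barrier in electronic energy above the minimum at the reactant end of the path at ωB97M-V/def2-TZVP//B3LYP-D3(BJ)/def2-SVP in the gas phase lies 14.8 kcal/mol under the calculated value.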